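`Fc1ccccc1[C:4]#[N+:8][S-:9].C[C:5](C=O)=[CH2:3]>>C[C@@:5]1(C=O)[S:9][N:8]=[C:4](c2ccccc2F)[CH2:3]1`

`Fc1ccccc1[C:4]#[N+:8][S-:9].C[C:5](C)=[CH2:3]>>C[C:5]1(C)[S:9][N:8]=[C:4](c2ccccc2F)[CH2:3]1`

Each of the two reactions drawn here, read from left to right, is a 1,3-dipolar cycloaddition of a nitrile sulfide to an alkene.

What stays the same in both reactions is the nitrile sulfide and the way it joins the alkene. In the nitrile sulfide, a phenyl ring with a fluorine on the ring carbon next to the point of attachment is bonded to C4. C4 carries a triple bond to N8, and N8 is bonded to the terminal S9, with a formal positive charge on N8 and a formal negative charge on S9. Each alkene has a double bond C3-C5, where C3 is a methylene end and C5 carries no hydrogen and bears one methyl group common to both members.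

In the formyl member and the methyl member alike, two bonds form: C4-C3 and S9-C5. Between the drawn ends, the triple bond C4-N8 becomes a double bond and C3-C5 drops to a single bond.

The one group that is changed is the second substituent on C5: a formyl group in the formyl member, a methyl group in the methyl member. It sits directly on C5, a reacting atom, the one that takes up the new bond to S9.

Each product is a five-membered ring holding one sulfur, one nitrogen and three carbons. The ring runs S9, N8, C4, C3, C5, with a double bond between N8 and C4, and the fluorinated phenyl ring stays on C4. In the formyl member's product, C5 is a stereocentre, drawn in one configuration; in the methyl member's product, C5 bears two methyl groups.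

Electronic energy and the level B3LYP-D3(BJ)/def2-SVP apply to every barrier here; a gap is called only where it is larger than 1.0 kcal/mol; one set of geometries, from the gas phase, serves both media; the zero of both barriers is the separated molecules. The formyl member comes to a barrier of 3.2 kcal/mol in the gas phase, the methyl member to one of 6.7 kcal/mol; between the two lies a gap of 3.5 kcal/mol, the formyl member being the lower. In a conductor-like polarizable continuum model of acetonitrile, the formyl member has a barrier of 4.7 kcal/mol and the methyl member one of 8.4 kcal/mol; the gap is 3.7 kcal/mol, and the lower barrier is the formyl member's. The formyl member's barrier moves by +1.5 kcal/mol from the gas phase to the conductor-like model of acetonitrile, the methyl member's by +1.7 kcal/mol; the methyl member's barrier less the formyl member's makes a gap of +3.5 kcal/mol before the change and of +3.7 kcal/mol after, a move of 0.2 kcal/mol. Taking the counted pairs of the class together, 522 pairs of 364 reactions, the sizes of the moves have these medians: 2.9 kcal/mol for a barrier, 0.6 kcal/mol for a gap; for eight of ten gaps the move is 1.2 kcal/mol or less; where the gap is called in the gas phase, in 284 pairs, the order holds in the conductor-like model of acetonitrile in 235, turns in 1 and is too close to call in 48; the count takes in this pair too. As for a further pair of this class, the gap in the conductor-like model of acetonitrile is estimated as the gap in the gas phase, plus or minus 1.2 kcal/mol in eight cases of ten; a single barrier is another matter: its median move, 2.9 kcal/mol, is at least twice the gap's, 0.6 kcal/mol; these numbers leave aside how near the continuum model comes to the truth. This pair's gap moves by 0.2 kcal/mol, within the allowance of 1.2 kcal/mol; the pair's order holds: the formyl member has the lower barrier in the gas phase and in the conductor-like model of acetonitrile.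

How often such an estimate holds was counted on some computed cases of the class; for further cases it may hold less often.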